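How high is the barrier of this step, and which of its several numbers should I quote?

Let us start from the drawing: `FC(F)(F)O/[C:3](=[CH:1]\CCCC[CH:2]=[CH2:7])[CH:6]=[CH2:4]>>FC(F)(F)O[C:3]1=[CH:6][CH2:4][CH2:7][C@@H:2]2CCCC[C@@H:1]21`. The trifluoromethoxy group sits on C3 through its oxygen. C3 is bonded to C1 and to C6, and C6 carries the end methylene C4, so C1, C3, C6 and C4 make up a conjugated diene. From C1 a chain of four methylene groups runs to C2, and C2 is double-bonded to the end methylene C7, which makes a terminal alkene. Two bonds form, C1-C2 and C4-C7. C3-C6 rises to a double bond, C1-C3 drops to a single bond, C6-C4 drops to a single bond and C2-C7 drops to a single bond. The product as drawn holds two six-membered rings sharing one bond. As drawn, from left to right, this step is an intramolecular Diels-Alder reaction. The saddle point on this path is cis.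

The forecaster reasoned that no electron-withdrawing group on this plain alkene would lower the barrier. It judged the trifluoromethoxy group a weak donor that should neither speed nor slow the step. The forecaster expected the tether to help by holding the partners near each other. The forecaster reasoned that trading two pi bonds for two sigma bonds should release energy. It expected the cis-fused framework and the lost diene conjugation to give a slight part of that back.

Now the barrier itself. Unless something else is named, an energy here is an electronic energy at ωB97M-V/def2-TZVP on geometries from B3LYP-D3(BJ)/def2-SVP in the gas phase and a barrier is counted from the reactant at its lowest located minimum. For this step the calculation gives a barrier of 25.0 kcal/mol at ωB97M-V/def2-TZVP//B3LYP-D3(BJ)/def2-SVP in the gas phase, in electronic energy, above the reactant at its lowest located minimum. On the height of that climb, the blind forecast of 28.0 kcal/mol for the barrier in electronic energy above the reactant at its lowest located minimum at ωB97M-V/def2-TZVP//B3LYP-D3(BJ)/def2-SVP in the gas phase was 3.0 kcal/mol too high.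

A count can also start from the minimum at the reactant end of the path, a starting point of its own. From there the saddle point stands at a barrier of 19.4 kcal/mol at ωB97M-V/def2-TZVP//B3LYP-D3(BJ)/def2-SVP in the gas phase, in electronic energy, above the minimum at the reactant end of the path.

Next comes the level of theory. On the geometries optimised at B3LYP-D3(BJ)/def2-SVP, the saddle point's and those of the minima on both sides, the barrier in electronic energy above the reactant at its lowest located minimum in the gas phase comes to 19.1 kcal/mol at B3LYP-D3(BJ)/def2-SVP, 17.4 kcal/mol at PBE0-D3(BJ)/def2-SVP, 24.4 kcal/mol at ωB97X-D/6-311+G(d,p), 25.8 kcal/mol at ωB97X-D/def2-TZVP and 25.0 kcal/mol at ωB97M-V/def2-TZVP. Each shift below starts from the level of the geometry. To begin with, from B3LYP-D3(BJ)/def2-SVP to PBE0-D3(BJ)/def2-SVP//B3LYP-D3(BJ)/def2-SVP the barrier, counted from the reactant at its lowest located minimum, falls by 1.7 kcal/mol; both barriers are in electronic energy in the gas phase. Then, from B3LYP-D3(BJ)/def2-SVP to ωB97X-D/6-311+G(d,p)//B3LYP-D3(BJ)/def2-SVP the barrier, counted from the reactant at its lowest located minimum, rises by 5.3 kcal/mol; both barriers are in electronic energy in the gas phase. Finally, from B3LYP-D3(BJ)/def2-SVP to ωB97X-D/def2-TZVP//B3LYP-D3(BJ)/def2-SVP the barrier, counted from the reactant at its lowest located minimum, rises by 6.7 kcal/mol; both barriers are in electronic energy in the gas phase.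

That leaves where the step leads. The step has a reaction energy of -44.5 kcal/mol at ωB97M-V/def2-TZVP//B3LYP-D3(BJ)/def2-SVP in the gas phase, in electronic energy, between the minima at the two ends of the path. It also has a reaction energy of -42.5 kcal/mol at B3LYP-D3(BJ)/def2-SVP in the gas phase, in electronic energy, between the minima at the two ends of the path. It has a reaction energy of -44.6 kcal/mol at ωB97M-V/def2-TZVP//B3LYP-D3(BJ)/def2-SVP in the gas phase, in electronic energy, between the reactant and the product, each at its lowest located minimum. The blind forecast of -38.0 kcal/mol for the reaction energy in electronic energy between the reactant and the product, each at its lowest located minimum at ωB97M-V/def2-TZVP//B3LYP-D3(BJ)/def2-SVP in the gas phase was 6.6 kcal/mol too high.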